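I look at what sits on the reacting atoms. The reactant is `COCCC=O`, with labels `C(C[CH:7]=[O:4])[O:1][CH3:2]`. O1 is an ether oxygen. It carries the methyl carbon C2 on one side and a two-carbon chain on the other. That chain stops at C7, an aldehyde carbon with one hydrogen and a double bond to O4. The product is `[CH3:2][O:4][C@@H:7]1CC[O:1]1`. There O1 and C7 belong to a four-membered ring, and the methyl group sits on O4.

Now I list the changes. O1-C7 forms. C2-O4 forms. C2-O1 breaks. C7-O4 drops to a single bond. The four reacting atoms O1, C2, O4 and C7 form a ring of four at the saddle point. The methyl group changes its oxygen, and the ether oxygen binds the aldehyde carbon.

What would one guess without numbers? The forecaster reasoned that a methyl transfer between two oxygens is costly in the gas phase, since the methyl carbon should hold two long partial bonds at once. It reasoned that the short tether should add to the cost, and that nothing in the molecule should stabilise the charge separation. The forecaster pictured the methyl carbon roughly equidistant from the two oxygens, which gave its guess for C2-O4. For O1-C7 it expected a somewhat longer contact, because the small ring and the still largely intact carbonyl should hold O1 off. The forecaster judged that the methyl transfer drives everything, so C2-O4 should be further along than O1-C7.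

Now the geometry. How long are the three bonds at the saddle point? The calculation gives lengths of 1.59 Å for O1-C7 and 2.18 Å for C2-O4 and 2.09 Å for C2-O1 at the transition state. I set the ring-closing bond beside the product, where the calculation gives an O1-C7 distance of 1.45 Å in the product as the data set optimised it. On that contact, the blind forecast of 2.10 Å for O1-C7 at the transition state came out 0.51 Å too long. On the methyl's new bond, the forecast of 2.00 Å for C2-O4 came out 0.18 Å too short.

How far has each bond come? I need a convention: charges are IAO charges and bond orders are Wiberg bond orders in the IAO basis, at B3LYP-D3(BJ)/def2-SVP on the data set's geometries. On the ring closure, O1-C7 has made 74% of its change in bond order at the transition state. On the two methyl bonds, C2-O4 has made 42% of its change in bond order, and C2-O1 has made 57% of its change in bond order. The carbonyl bond shows a C7-O4 bond order of 1.32. On which forming bond is further along: the blind forecast that C2-O4 would be further along than O1-C7 at the transition state does not hold: at the transition state, C2-O4 is less advanced than O1-C7.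

Where does charge collect? The calculation gives O4 with a charge of -0.37 e in the reactant as the data set optimised it. At the saddle point it gives O4 with a charge of -0.53 e at the transition state.

What does the saddle point look like overall? Averaged, the three forming and breaking bonds have made 58% of their change in bond order on average, and the saddle point is central.

Only now the energies. The convention: barriers are counted from the reactant as the data set optimised it; unless something else is named they are given in electronic energy, in the gas phase, at B97-D3/def2-mSVP. The energies at B97-D3/def2-mSVP are those of the data set of Grambow, Pattanaik and Green; the set checked that the motion of the imaginary mode fits the bonds that change and reports no path followed down from the saddle point; bond orders, charges and any energy named at B3LYP-D3(BJ)/def2-SVP are ours, on the data set's geometries. The calculation gives a 74.2 kcal/mol barrier in electronic energy at B97-D3/def2-mSVP in the gas phase (above the reactant as the data set optimised it). On that height, the blind forecast of 52.0 kcal/mol for the barrier in electronic energy at B97-D3/def2-mSVP in the gas phase (above the reactant as the data set optimised it) came out 22.2 kcal/mol too low. Next I compare the two sides, and the calculation gives a reaction energy of 12.8 kcal/mol in electronic energy at B97-D3/def2-mSVP in the gas phase (between the two sides as the data set optimised them). For the way back the calculation gives a reverse barrier of 61.5 kcal/mol in electronic energy at B97-D3/def2-mSVP in the gas phase (above the product as the data set optimised it).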